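Picture the forecaster's first thought on seeing the two structures: it reasoned that a three-atom unit and a triple bond would close a ring in a single act. Before we follow that thought, let us name the players: partner A is `CC[C:8]#[N+:6][N-:1]C`, which bears N1, N6 and C8, and partner B is `[CH:5]#[C:4]Cl`, which bears C4 and C5. Look at what must happen as drawn. C8-C5 forms and N1-C4 forms, and the product `CC[c:8]1[cH:5][c:4](Cl)[n:1](C)[n:6]1` is a ring with five members that carries the ethyl group on C8, the methyl group on N1 and the chlorine on C4.

How did the reasoning go on? The forecaster thought that the two ends of partner A differ strongly. It reasoned that the carbon end would carry the greater weight in the frontier orbital and would pair with the unsubstituted, more accessible carbon of partner B. The contact at carbon was therefore expected to be the tighter one at the saddle point. The nitrogen end, in the forecaster's view, would approach the carbon that bears chlorine with more difficulty, and that contact should stay clearly longer. What about the energy? The forecaster argued that partner A would be a very reactive species and that the making of the ring should release a great deal of energy. From this it inferred that the saddle point should come early, with long forming bonds, and that the barrier should be low.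

Now to the optimised saddle point itself, where the reacting atoms form a ring of five atoms. You begin with the geometry, and the carbon end shows C8-C5 at 2.43 Å at the transition state. On this distance, the forecast of 2.20 Å for C8-C5 is 0.23 Å shorter than the calculated value. And the nitrogen end? There the structure has N1-C4 at 2.42 Å. The forecast of 2.50 Å for N1-C4 is 0.08 Å longer than the calculated value and counts as a hit. But the guess that N1-C4 would stay clearly longer than C8-C5 does not hold: the two contacts are almost equal in length.

How far have the bonds come at that point? A word on definitions is needed: charges are IAO charges and bond orders are Wiberg bond orders in the IAO basis, at B3LYP-D3(BJ)/def2-SVP. With that settled, C8-C5 stands at 14% of its change in bond order at the transition state, and N1-C4 stands at 13% of its change in bond order. For the place of the saddle point on the path, the blind forecast that the transition state would be early holds: the saddle point is early.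

You still need the height of the climb, and a height needs a convention: barriers are counted from the separated molecules; unless something else is named they are given in electronic energy, in the gas phase, at ωB97M-V/def2-TZVP//B3LYP-D3(BJ)/def2-SVP. What does it cost to bend each partner into shape, and what comes back? In the calculation, the 7.7 kcal/mol of electronic energy to distort partner A, the 6.6 kcal/mol of electronic energy to distort partner B and the electronic interaction energy of -10.5 kcal/mol between them add up to the barrier of 3.8 kcal/mol in electronic energy above the separated molecules at B3LYP-D3(BJ)/def2-SVP in the gas phase. At the level that you want for the final figure, the calculation finds a barrier in electronic energy above the separated molecules at ωB97M-V/def2-TZVP//B3LYP-D3(BJ)/def2-SVP in the gas phase that comes to 6.9 kcal/mol. Turning to that figure, the blind forecast of 10.0 kcal/mol for the barrier in electronic energy above the separated molecules at ωB97M-V/def2-TZVP//B3LYP-D3(BJ)/def2-SVP in the gas phase lies 3.1 kcal/mol over the calculated value.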